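Start with the ring of atoms in which the bonds change, and read it off the reaction as drawn: `FC(F)(F)c1ccc(/[CH:4]=[S+:8]/[O-:2])cc1.FC(F)(F)[C:7]#[CH:3]>>FC(F)(F)c1ccc([C@@H:4]2[S:8][O:2][C:7](C(F)(F)F)=[CH:3]2)cc1`. The step drawn here, read from left to right, is a 1,3-dipolar cycloaddition of a sulfine (a thiocarbonyl oxide) to an alkyne. At the saddle point that ring holds five reacting atoms: C4, S8 and O2 from the sulfine, C3 and C7 from the alkyne.

What is the sulfine here? Take `FC(F)(F)c1ccc(/[CH:4]=[S+:8]/[O-:2])cc1`. C4 is its carbon end: it bears one hydrogen and a benzene ring, and that ring carries a trifluoromethyl group para to C4. C4 is joined to S8 by a double bond. S8 carries a formal positive charge and is joined by a single bond to O2, which carries a formal negative charge. The three atoms make an open chain, with C4 and O2 at its ends.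

And the alkyne? `FC(F)(F)[C:7]#[CH:3]` is a terminal alkyne of three carbons. C3 is the end carbon and bears one hydrogen. C7 is the inner alkyne carbon and bears a trifluoromethyl group. The triple bond lies between these two.

Which end of one molecule meets which end of the other? The drawing answers that: C4 pairs with C3, and O2 pairs with C7. Two bonds form, C4-C3 and O2-C7. C4-S8 drops to a single bond, and C3-C7 drops to a double bond.

What is new in the product, `FC(F)(F)[C:7]1=[CH:3][C@H:4](c2ccc(C(F)(F)F)cc2)[S:8][O:2]1`? It holds a five-membered ring, closed by the two new bonds, with a carbon-carbon double bond between C3 and C7. C4 now bears four different substituents, hydrogen, the aryl ring, S8 and C3, and is drawn with one fixed configuration. C7 now bears O2 beside its trifluoromethyl group, and the formal charges are gone.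

Counted from the separated molecules; in this class two molecules meet at the saddle point; all at B3LYP-D3(BJ)/def2-SVP, geometries and harmonic frequencies too, as ideal gases at 298.15 K and 1 atm each. From electronic to Gibbs free energy a barrier adds three changes: zero-point energy, thermal enthalpy, and entropy times minus the temperature. 8.6 kcal/mol in electronic energy, 22.0 kcal/mol in free energy: a correction of +13.4 kcal/mol. By itself the entropy term is +13.0 kcal/mol: two molecules that moved freely are one unit at the saddle point, and that motion is now vibration. In the 615 reactions counted for this class the median correction is +13.8 kcal/mol, four in five from +12.6 kcal/mol to +15.3 kcal/mol; here it lies inside that range. Adding 13.8 kcal/mol to the electronic barrier of each of these reactions gave the one in free energy to within 1.5 kcal/mol in at least four cases in five: the margin to keep. Here: 22.4 kcal/mol by the sum, 22.0 kcal/mol by the calculation: 0.4 kcal/mol apart, inside the margin. Oxidised sulfur needs a larger basis than def2-SVP. This step's electronic barrier is better taken from ωB97M-V/def2-TZVP, which on the same geometries gives 17.4 kcal/mol.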